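What the forecaster had was the drawing of the step, the list of bonds that change, the level and the medium; it had no number of the calculation. The step as drawn is `COC(=O)[C:5]1=[C:3](OC(F)(F)F)[C@H:7]2O[C@@H:4]1[CH:8]=[CH:2]2>>COC(=O)[c:5]1[c:3](OC(F)(F)F)[cH:7]o[cH:4]1.[CH:2]#[CH:8]`. As drawn, from left to right, this step is a retro-Diels-Alder loss of an alkyne from a 7-oxanorbornadiene to a furan. In the reactant, C4 and C7 are the two bridgeheads, linked through the oxygen atom. Each bridgehead also bonds to one carbon of the C8-C2 double bond, C4 to C8 and C7 to C2. The other link between the bridgeheads runs through C5 and C3, which share a double bond; C5 joins C4 and carries the methyl ester group, and C3 joins C7 and carries the trifluoromethoxy group. The bonds C7-C2 and C4-C8 must break, and C2 and C8 leave as acetylene. In the furan as drawn, C7-C3 and C5-C4 rise to double bonds and C3-C5 drops to a single bond; in the acetylene, C8-C2 rises to a triple bond.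

The forecaster reasoned that the ester group and the trifluoromethoxy group would matter only slightly for the barrier, being remote from the bonds that break. The forecaster assumed an essentially symmetric bridge, and it expected both breaking bonds to stretch to almost the same length at the transition state, with C4-C8 the slightly shorter one. The forecaster argued that the gain from forming the furan ring would be only partly developed at the transition state while two carbon-carbon bonds would already be weakened, and it inferred a barrier from that balance. The forecaster reasoned that a strongly exergonic step should shift the saddle point toward the reactant, and it concluded that the transition state would be central.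

Now to the optimised structures. The reactant has a C7-C2 distance of 1.55 Å at the reactant end of the path and a C4-C8 distance of 1.55 Å. The saddle point between reactant and products carries a single imaginary frequency of 557i cm-1, and the path runs in one stage. Of the stretching of the two breaking bonds in the imaginary mode, C7-C2 makes up 44%; of the stretching of the two breaking bonds in the imaginary mode, C4-C8 makes up 56%. The saddle-point geometry has a C7-C2 distance of 2.23 Å at the transition state. The forecast of 2.21 Å for C7-C2 is 0.02 Å shorter than the calculated value and counts as a hit. On the other arm of the bridge stands a C4-C8 distance of 2.10 Å. The forecast of 2.18 Å for C4-C8 is 0.08 Å longer than the calculated value and counts as a hit. C7-C2 at the transition state, 2.23 Å, is longer than C4-C8, 2.10 Å.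

Distances are one measure of these bonds, and the electron count is another. Here the charges are IAO charges and the bond orders are of Wiberg's kind, in the IAO basis. The bond order of C7-C2 at the transition state, 0.35, is smaller than that of C4-C8, 0.41. The ring of the emerging furan shows C7-C3 with a bond order of 1.30 at the transition state, C5-C4 with a bond order of 1.25 and C3-C5 with a bond order of 1.41, and the departing unit has C8-C2 with a bond order of 2.51. Bridgehead C7 carries a charge of 0.06 e on C7 at the reactant end of the path and a charge of 0.01 e on C7 at the transition state. Bridgehead C4 carries a charge of 0.09 e on C4 at the reactant end of the path and a charge of 0.08 e on C4 at the transition state. The departing carbon C8 carries a charge of -0.14 e on C8 at the reactant end of the path and a charge of -0.21 e on C8 at the transition state. Its partner C2 carries a charge of -0.16 e on C2 at the reactant end of the path and a charge of -0.21 e on C2 at the transition state. Turning to the progress of the two breaking bonds, C7-C2 stands at 64% of its change in bond order, and C4-C8 stands at 58% of its change in bond order. The two breaking bonds have made 61% of their change in bond order on average. The blind forecast that the transition state would be central does not hold: the transition state is late.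

That leaves the energies. For these, what follows is free energy (low modes after Grimme, 1 atm) at B3LYP-D3(BJ)/def2-SVP in the gas phase wherever nothing else is named, with each barrier counted from the minimum at the reactant end of the path. The step has a reaction energy in free energy (low modes after Grimme, 1 atm) between the minima at the two ends of the path at B3LYP-D3(BJ)/def2-SVP in the gas phase that comes to 7.7 kcal/mol. At this level and between these minima the step is endergonic, so the forecaster's guess of a strongly exergonic step does not hold. Several functionals then price the climb on the optimised structures. One of them gives a barrier of 40.1 kcal/mol in free energy (low modes after Grimme, 1 atm) above the minimum at the reactant end of the path at ωB97X-D/6-311+G(d,p)//B3LYP-D3(BJ)/def2-SVP in the gas phase. Another gives a barrier of 39.0 kcal/mol in free energy (low modes after Grimme, 1 atm) above the minimum at the reactant end of the path at PBE0-D3(BJ)/def2-TZVP//B3LYP-D3(BJ)/def2-SVP in the gas phase. A third gives a barrier of 35.4 kcal/mol in free energy (low modes after Grimme, 1 atm) above the minimum at the reactant end of the path at M06-2X/def2-TZVP//B3LYP-D3(BJ)/def2-SVP in the gas phase. Finally comes a barrier of 34.5 kcal/mol in free energy (low modes after Grimme, 1 atm) above the minimum at the reactant end of the path at B3LYP-D3(BJ)/def2-SVP in the gas phase. The blind forecast of 30.0 kcal/mol for the barrier in free energy (low modes after Grimme, 1 atm) above the minimum at the reactant end of the path at B3LYP-D3(BJ)/def2-SVP in the gas phase lies 4.5 kcal/mol under the calculated value.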